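`CC(C)[C:5]#[N+:1][O-:9].C[C:4](C=O)=[CH2:3]`

Two new bonds have to be made here: C5-C3 forms between the carbon end of the nitrile oxide and the methylene end of the alkene, and O9-C4 forms between the oxygen end and the alkene carbon that carries the methyl and aldehyde groups. Nothing is cut outright. As drawn, C5-N1 drops to a double bond and C3-C4 drops to a single bond. The partners are `CC(C)[C:5]#[N+:1][O-:9]` and `C[C:4](C=O)=[CH2:3]`, and what comes out is `CC(C)[C:5]1=[N:1][O:9][C@:4](C)(C=O)[CH2:3]1`, a ring that holds C5, N1, O9, C4 and C3, with the isopropyl group still on C5 and a new stereocentre at C4.

At the saddle point the reacting atoms form a ring of five atoms, and the aldehyde carbonyl group is s-cis to the reacting C3-C4 double bond. The saddle point and the minima on both sides of it were optimised at B3LYP-D3(BJ)/def2-SVP in the gas phase. Every other level named below is a single point on those same structures.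

For somebody who wants to use such a result, the open questions are plain ones. How high is the barrier at the level that found the geometries? What does each of the other levels make of the same saddle point? How far does each number stand from the first one, and in which direction? And what share does the dispersion term have?

One convention before any energy: what follows is electronic energy at B3LYP-D3(BJ)/def2-SVP in the gas phase wherever nothing else is named, with each barrier counted from the separated molecules.

Now the barriers: on the geometries optimised at B3LYP-D3(BJ)/def2-SVP, the saddle point's and those of the minima on both sides, the barrier in electronic energy above the separated molecules in the gas phase comes to 6.1 kcal/mol at B3LYP-D3(BJ)/def2-SVP, 13.4 kcal/mol at B3LYP/def2-SVP, 10.3 kcal/mol at M06-2X/6-31G(d), 11.7 kcal/mol at ωB97M-V/def2-TZVP, 11.8 kcal/mol at ωB97X-D/6-311+G(d,p) and 9.9 kcal/mol at ωB97X-D/def2-SVP.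

The reaction energies are a separate matter. For the geometry's own level, ring formation comes with a -40.0 kcal/mol reaction energy in electronic energy between the separate, relaxed molecules of the two sides at B3LYP-D3(BJ)/def2-SVP in the gas phase. Leaving the dispersion term out, the calculation has a -33.1 kcal/mol reaction energy in electronic energy between the separate, relaxed molecules of the two sides at B3LYP/def2-SVP//B3LYP-D3(BJ)/def2-SVP in the gas phase. Next in the row stands a -49.6 kcal/mol reaction energy in electronic energy between the separate, relaxed molecules of the two sides at M06-2X/6-31G(d)//B3LYP-D3(BJ)/def2-SVP in the gas phase. Then comes a -47.0 kcal/mol reaction energy in electronic energy between the separate, relaxed molecules of the two sides at ωB97M-V/def2-TZVP//B3LYP-D3(BJ)/def2-SVP in the gas phase. The remaining two levels share a name and differ in basis set. One of them yields a -43.8 kcal/mol reaction energy in electronic energy between the separate, relaxed molecules of the two sides at ωB97X-D/6-311+G(d,p)//B3LYP-D3(BJ)/def2-SVP in the gas phase. The other yields a -46.6 kcal/mol reaction energy in electronic energy between the separate, relaxed molecules of the two sides at ωB97X-D/def2-SVP//B3LYP-D3(BJ)/def2-SVP in the gas phase.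

What remains are the shifts of the barrier against the geometry's own level, in the same order. On the dispersion term, at B3LYP-D3(BJ)/def2-SVP, in electronic energy, the D3(BJ) dispersion term lowers the barrier, counted from the separated molecules, by 7.3 kcal/mol. Going from B3LYP-D3(BJ)/def2-SVP to M06-2X/6-31G(d)//B3LYP-D3(BJ)/def2-SVP, in electronic energy in the gas phase, raises the barrier, counted from the separated molecules, by 4.2 kcal/mol. Going from B3LYP-D3(BJ)/def2-SVP to ωB97M-V/def2-TZVP//B3LYP-D3(BJ)/def2-SVP, in electronic energy in the gas phase, raises the barrier, counted from the separated molecules, by 5.6 kcal/mol. Going from B3LYP-D3(BJ)/def2-SVP to ωB97X-D/6-311+G(d,p)//B3LYP-D3(BJ)/def2-SVP, in electronic energy in the gas phase, raises the barrier, counted from the separated molecules, by 5.7 kcal/mol. Going from B3LYP-D3(BJ)/def2-SVP to ωB97X-D/def2-SVP//B3LYP-D3(BJ)/def2-SVP, in electronic energy in the gas phase, raises the barrier, counted from the separated molecules, by 3.8 kcal/mol.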